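`CCC[C:5](CCC)=[O+:3][O-:1]`

What exactly changes between the two molecules in this step, atom by atom?

Two propyl chains sit on C5, each joined through a methylene carbon, and C5 is double-bonded to O3, which carries the terminal oxygen O1: `CCC[C:5](CCC)=[O+:3][O-:1]>>CCC[C:5]1(CCC)[O:3][O:1]1`.

As drawn, from left to right, this step is a closure of a carbonyl oxide to a dioxirane.

On the left, the carbonyl oxide is an open chain of C5, O3 and O1, with a formal positive charge on O3 and a formal negative charge on O1. On the right, the dioxirane holds a three-membered ring of one carbon and two oxygens, and it carries no formal charges. C5-O1 is the new bond, and it closes that ring. No bond breaks in this step. C5-O3 drops to a single bond. C5 has three neighbours in the reactant and four in the product: the two methylene carbons, O3 and O1. O1, a terminal atom on the left, has two neighbours on the right.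

A reaction energy is the difference between the reactant and the product, each at its lowest located minimum; the energies are electronic, in the gas phase; the two levels differ in how the energy is computed, not in the structures: the geometries are those of B3LYP-D3(BJ)/def2-SVP. This step's reaction energy reads -18.9 kcal/mol at B3LYP-D3(BJ)/def2-SVP and -16.3 kcal/mol at B3LYP-D3(BJ)/def2-TZVP; that is a shift of +2.6 kcal/mol. Over 32 counted steps of this class, the same change of level shifts the reaction energy by +2.0 kcal/mol in the median, by +1.1 kcal/mol to +2.6 kcal/mol in eight of ten; this step is among those counted and lies at the upper end of that span. As to a further step of the class, its reaction energy at B3LYP-D3(BJ)/def2-SVP plus 2.0 kcal/mol stands for the one at B3LYP-D3(BJ)/def2-TZVP, usually to within 0.9 kcal/mol, that span's farthest reach from its median; such a margin covers the move from one level to the other and says nothing of the error left at the second. Applied to this step, the rule turns -18.9 kcal/mol into -16.9 kcal/mol (plus 2.0 kcal/mol); the value computed at B3LYP-D3(BJ)/def2-TZVP is -16.3 kcal/mol, 0.6 kcal/mol away, inside the margin; taken over unchanged, the value at B3LYP-D3(BJ)/def2-SVP would lie 2.6 kcal/mol from the one at B3LYP-D3(BJ)/def2-TZVP.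

How often such an estimate holds was counted on some computed cases of the class; for further cases it may hold less often.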